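I start with the ring in which the bonds change. At the saddle point the reacting atoms form a ring of four carbons, and the forming bond also closes a ring of three atoms that runs through a spectator nitrogen. I hold on to that and go back to the drawing.

The reactant is `N[c:5]1[nH][cH:1][c:6](O)[cH:4]1`. It is a five-membered ring with one nitrogen. C5 carries the amino group. C6 carries the hydroxy group. C1 and C5 both sit next to the ring nitrogen. C4 lies between C5 and C6. I write the whole step down: `N[c:5]1[nH][cH:1][c:6](O)[cH:4]1>>N[C@:5]12N[C@H:1]1[C:6](O)=[CH:4]2`.

What must happen? C5-C1 forms. That is a new bond across the ring, and it joins the two carbons that flank the nitrogen. So the product holds a three-membered ring with the nitrogen in it, joined along the new bond to a four-membered carbon ring. C6-C1 drops to a single bond. C6-C4 rises to a double bond. C5-C4 drops to a single bond. One bond made, three bonds reordered. The product is `N[C@@]12C=C(O)[C@@H]1N2`.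

The structures are settled. Now I need energies, and an energy needs a convention. I fix it once: what follows is electronic energy at B3LYP-D3(BJ)/def2-SVP in the gas phase wherever nothing else is named, with each barrier counted from the minimum at the reactant end of the path.

The geometries come from that same level. The other levels are single points on those geometries. My questions are plain. How high is the barrier at the geometry's own level? What does each other level give for it? What does the dispersion term do? How does the reaction energy come out?

I take the barriers. For this ring closure the calculation finds that with the saddle point and the minima on both sides kept as optimised at B3LYP-D3(BJ)/def2-SVP, the barrier in electronic energy above the minimum at the reactant end of the path in the gas phase comes to 85.1 kcal/mol at B3LYP/def2-SVP, 83.2 kcal/mol at M06-2X/def2-TZVP, 82.1 kcal/mol at ωB97M-V/def2-TZVP and 85.5 kcal/mol at B3LYP-D3(BJ)/def2-SVP.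

Next, the two ends of the path. The geometry's own level gives a reaction energy of 73.5 kcal/mol in electronic energy between the minima at the two ends of the path at B3LYP-D3(BJ)/def2-SVP in the gas phase. With the dispersion term left out, the calculation gives a reaction energy of 73.1 kcal/mol in electronic energy between the minima at the two ends of the path at B3LYP/def2-SVP//B3LYP-D3(BJ)/def2-SVP in the gas phase. The next functional gives a reaction energy of 68.0 kcal/mol in electronic energy between the minima at the two ends of the path at M06-2X/def2-TZVP//B3LYP-D3(BJ)/def2-SVP in the gas phase. The last one gives a reaction energy of 67.1 kcal/mol in electronic energy between the minima at the two ends of the path at ωB97M-V/def2-TZVP//B3LYP-D3(BJ)/def2-SVP in the gas phase.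

Now the shifts in the barrier, in the same order. For the dispersion term, at B3LYP-D3(BJ)/def2-SVP, in electronic energy, the D3(BJ) dispersion term moves the barrier, counted from the minimum at the reactant end of the path, by 0.3 kcal/mol, which counts as about the same. For the next functional, going from B3LYP-D3(BJ)/def2-SVP to M06-2X/def2-TZVP//B3LYP-D3(BJ)/def2-SVP, in electronic energy in the gas phase, lowers the barrier, counted from the minimum at the reactant end of the path, by 2.3 kcal/mol. For the last one, going from B3LYP-D3(BJ)/def2-SVP to ωB97M-V/def2-TZVP//B3LYP-D3(BJ)/def2-SVP, in electronic energy in the gas phase, lowers the barrier, counted from the minimum at the reactant end of the path, by 3.3 kcal/mol.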